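A: How high is the barrier for this ring to move?

B: Begin with the drawing: `c1nc(c2c(n(c(-c3c(cccc3)Cl)n2)-c2ccc(cc2)Cl)n1)[NH:1][C@@H:4]1[CH2:8][CH2:2][CH2:5][N:3]([CH2:7]1)[C:9](=O)[CH3:6]`

A: What moves here?

B: What happens here is a piperidine ring passing out of its chair.

A: Walk me round the ring.

B: It runs C5-C2-C8-C4-C7-N3, with N3 bonded back to C5. N3 carries an acetyl group: C9 holds the carbonyl oxygen and the methyl C6. C4 carries N1, the amino nitrogen that links the ring to a purine. That purine bears a chlorophenyl ring on a carbon and another on a nitrogen.

A: Where do your numbers come from?

B: Both energies and geometries are those of a neural network potential named OrbMol v2.

A: Which way does N1 point at the start?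

B: The chair is the one in which N1 on C4 is axial.

A: Is that chair the lower of the pair?

B: Whether this chair is the lower of the two was not computed.

A: What shape does the ring reach, and how deep is its pucker?

B: A chair lies at the start and a twist-boat at the end. The ring's puckering amplitude is 0.56 Å in the chair, 0.58 Å at the transition state and 0.76 Å in the twist-boat.

A: Does the ring nitrogen keep its geometry while the acetyl group rides along on it?

B: The total of the bond angles around N3 goes from about 360° in the chair to 359° in the transition structure and to about 360° in the twist-boat. At the saddle point the departure from flat about C9-N3 comes to about 0°.

A: What stands behind those calculated energies?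

B: The potential aims to copy ωB97M-V/def2-TZVPD.

A: Now back to my question: what is the barrier?

B: Energies are gas-phase electronic energy, counted from the first minimum, unless said otherwise.

A: Give me the figure.

B: The chair meets a barrier of 8.5 kcal/mol in electronic energy.

A: How firm is that figure?

B: The path began from one starting conformer.

A: And with thermal terms included?

B: The same step carries a barrier of 9.0 kcal/mol in free energy at 298 K, low modes treated after Grimme.

A: Where does the step finish?

B: The step ends 4.0 kcal/mol above its start in electronic energy. The free energy of the step at 298 K comes to 4.0 kcal/mol. The twist-boat faces a return barrier of 4.5 kcal/mol in electronic energy.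

A: Does the path go any further?

B: This is the first leg of a ring inversion; the way on to the other chair was not computed.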